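`Fc1ccc([C:7]#[N+:6][O-:9])cc1.C1CC1[C:2]#[CH:1]>>Fc1ccc(-[c:7]2[n:6][o:9][c:2](C3CC3)[cH:1]2)cc1`

`FC(F)(F)[C:7]#[N+:6][O-:9].C1CC1[C:2]#[CH:1]>>FC(F)(F)[c:7]1[n:6][o:9][c:2](C2CC2)[cH:1]1`

The two reactions drawn here belong to one class: read from left to right, each is a 1,3-dipolar cycloaddition of a nitrile oxide to an alkyne.

The single change between the two structures is the group on C7. The 4-fluorophenyl member carries a benzene ring there, joined through the ring carbon opposite the fluorine atom; the trifluoromethyl member carries a carbon bearing three fluorine atoms. C7 gains a bond in the reaction, and the changed group sits directly on that reacting atom.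

In each member, one reactant is a nitrile oxide, a chain in which C7 is triply bonded to N6 and N6 is singly bonded to O9. N6 bears the formal positive charge and O9 the formal negative charge. The other reactant, identical in the two members, is cyclopropylacetylene, a terminal alkyne: C1 bears a hydrogen atom and C2 bears a cyclopropyl ring.

Two bonds form, C7-C1 and O9-C2. C7-N6 drops to a double bond, and C1-C2 drops to a double bond. Every atom of the two reactants stands in the product.

Each product is an isoxazole, a five-membered ring made up of C7, N6, O9, C2 and C1. The cyclopropyl ring remains on C2 and the hydrogen atom on C1. On C7, the product of the 4-fluorophenyl member bears the 4-fluorophenyl group, and the product of the trifluoromethyl member bears the trifluoromethyl group.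

One set of geometries, from B3LYP-D3(BJ)/def2-SVP, serves both levels; the kind of energy and the medium stay the same throughout: electronic energy, in the gas phase; two barriers that lie 1.0 kcal/mol or less apart count as too close to call; the zero of both barriers is the separated molecules.

At B3LYP-D3(BJ)/def2-SVP one finds a barrier of 10.6 kcal/mol for the 4-fluorophenyl member and of 7.2 kcal/mol for the trifluoromethyl member, a gap of 3.4 kcal/mol with the trifluoromethyl member as the lower.

At ωB97M-V/def2-TZVP, the 4-fluorophenyl member has a barrier of 14.7 kcal/mol and the trifluoromethyl member one of 12.3 kcal/mol; between the two lies a gap of 2.4 kcal/mol, the trifluoromethyl member being the lower.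

The barriers move by +4.1 kcal/mol for the 4-fluorophenyl member and by +5.1 kcal/mol for the trifluoromethyl member between B3LYP-D3(BJ)/def2-SVP and ωB97M-V/def2-TZVP; the gap between the two, counted as the trifluoromethyl member's barrier less the 4-fluorophenyl member's, changes from -3.4 kcal/mol to -2.4 kcal/mol, by 1.0 kcal/mol.

Taking the counted pairs of the class together, 342 pairs of 234 reactions, the median size of a barrier's move is 4.2 kcal/mol, that of a gap's move 0.3 kcal/mol; 0.9 kcal/mol or less is the move of eight gaps in ten; of the 180 pairs with a called gap at B3LYP-D3(BJ)/def2-SVP the order is the same at ωB97M-V/def2-TZVP for 155, the other way round for none and too close to call for 25; this pair is one of those counted.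

Turning to a further pair of the class, the gap at B3LYP-D3(BJ)/def2-SVP carries over to ωB97M-V/def2-TZVP as it is, within 0.9 kcal/mol in eight cases of ten; a single barrier is another matter: its median move, 4.2 kcal/mol, is at least twice the gap's, 0.3 kcal/mol; these numbers are on the change of level alone, not on how true either level is.

Here the gap moves by 1.0 kcal/mol, which is beyond the allowance of 0.9 kcal/mol; and the order stands: the lower barrier is the trifluoromethyl member's at B3LYP-D3(BJ)/def2-SVP and at ωB97M-V/def2-TZVP.

How often such an estimate holds was counted on some computed cases of the class; for further cases it may hold less often.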